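What has to be made and what has to be broken in this reaction, `c1ccc([N-:8][N+:3]#[CH:7])cc1.[CH2:1]=[O:6]>>c1ccc([N:8]2[N:3]=[CH:7][O:6][CH2:1]2)cc1`? The step drawn here, read from left to right, is a 1,3-dipolar cycloaddition of a nitrile imine to a carbonyl group.

Take the left side and start with the partner that carries the charges. What is its backbone? It is a chain of three labelled atoms: C7, N3 and N8. C7 stands at the open end of the chain and bears one hydrogen. A triple bond joins it to N3, which carries a formal positive charge. N8 carries a formal negative charge. It is joined by single bonds to N3 and to a phenyl group, whose six ring carbons have no labels. The other partner is formaldehyde, with no formal charges. Its carbon, C1, bears two hydrogens and is joined to O6 by a double bond.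

Now, which atom meets which? Two bonds form, and each links one partner to the other. C7-O6 forms at the carbon end of the chain. N8-C1 forms at the nitrogen end. Does any bond break outright? None does. O6-C1 drops to a single bond. C7-N3, drawn as a triple bond on the left, is drawn as a double bond on the right. N3-N8 is drawn as a single bond on both sides of the arrow, and the formal charges on N3 and N8 are absent from the right side.

And what do you have on the right? It is one neutral molecule with a new five-membered ring, made of one oxygen, two nitrogens and two carbons. In that ring, C7 keeps its hydrogen, C1 keeps its two hydrogens and N8 keeps the phenyl group.

In this class two molecules meet at the saddle point; level, geometries and harmonic frequencies: B3LYP-D3(BJ)/def2-SVP; ideal gases, 298.15 K, 1 atm each; barriers count from the separated molecules. The Gibbs free energy of activation is the electronic barrier plus the changes in zero-point energy and thermal enthalpy, plus the entropy term, which is minus the temperature times the change in entropy. A correction of +12.4 kcal/mol leads from 2.3 kcal/mol in electronic energy to 14.7 kcal/mol in free energy. By itself the entropy term is +11.3 kcal/mol: two molecules that moved freely are one unit at the saddle point, and that motion is now vibration. Over 39 counted reactions of the class: a median of +13.7 kcal/mol, +12.8 kcal/mol to +14.8 kcal/mol for four in five; here it lies under that range. For a further reaction of the class: its electronic barrier plus 13.7 kcal/mol, margin 1.1 kcal/mol: enough in at least four of five counted reactions. This reaction's own sum, 16.0 kcal/mol, misses the computed 14.7 kcal/mol by 1.3 kcal/mol: outside the margin.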